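`C[S:4]Cc1cccc(C(F)(F)F)c1.N#C[CH2:5][Br:7]`

Let us begin with what sits on the board. S4 carries a methyl group and a benzyl group, and the ring of that benzyl group bears a trifluoromethyl group meta to the benzylic carbon. C5 is a methylene end with a cyano group on one side and Br7 on the other. Here is the step as drawn: `C[S:4]Cc1cccc(C(F)(F)F)c1.N#C[CH2:5][Br:7]>>C[S@@+:4](Cc1cccc(C(F)(F)F)c1)[CH2:5]C#N.[Br-:7]`. The step drawn here, read from left to right, is a bimolecular alkylation of a sulfide by an alkyl halide to a sulfonium salt. We read two changes off the drawing: the new bond S4-C5 forms, and C5-Br7 breaks. On the right S4 holds three carbons and a formal positive charge, and Br7 stands alone as bromide.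

What should we make of these groups before any number goes up? The forecaster reasoned that sulfur should be a good nucleophile toward saturated carbon. It reasoned that the trifluoromethyl group should draw density away from S4 and raise the barrier slightly. The forecaster expected the cyano group on C5 to speed the displacement, and it expected bromide to leave easily. For the far end of the step, the forecaster argued that the cost of separating charges should dominate. The forecaster expected the surrounding medium to stabilise the ion pair, and it expected the products to end below the complex.

Now we need a convention on the board. The level is ωB97M-V/def2-TZVP//B3LYP-D3(BJ)/ma-def2-SVP (with p functions on hydrogen) in a conductor-like polarizable continuum model of acetonitrile and the energies are given in electronic energy, unless something else is named; a barrier is counted from the complex of the two partners; the geometries were optimised in that medium too. For S4 attacking C5, the calculation gives a 22.3 kcal/mol barrier in electronic energy above the complex of the two partners at ωB97M-V/def2-TZVP//B3LYP-D3(BJ)/ma-def2-SVP (with p functions on hydrogen) in a conductor-like polarizable continuum model of acetonitrile. On the height of this climb, the blind forecast of 21.0 kcal/mol for the barrier in electronic energy above the complex of the two partners at ωB97M-V/def2-TZVP//B3LYP-D3(BJ)/ma-def2-SVP (with p functions on hydrogen) in a conductor-like polarizable continuum model of acetonitrile came out 1.3 kcal/mol too low, which counts as a hit.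

That figure is one number among several for one and the same saddle point. We now walk through the kinds of energy, beginning from the bare electronic energy. The next line on our board is a 22.1 kcal/mol barrier in electronic energy with zero-point energy above the complex of the two partners at ωB97M-V/def2-TZVP//B3LYP-D3(BJ)/ma-def2-SVP (with p functions on hydrogen) in a conductor-like polarizable continuum model of acetonitrile. Then comes a 21.6 kcal/mol barrier in enthalpy above the complex of the two partners at ωB97M-V/def2-TZVP//B3LYP-D3(BJ)/ma-def2-SVP (with p functions on hydrogen) in a conductor-like polarizable continuum model of acetonitrile. Moving on, we write a 24.3 kcal/mol barrier in free energy (harmonic, 1 atm) above the complex of the two partners at ωB97M-V/def2-TZVP//B3LYP-D3(BJ)/ma-def2-SVP (with p functions on hydrogen) in a conductor-like polarizable continuum model of acetonitrile. The low modes get a line of their own, with a 23.1 kcal/mol barrier in free energy (low modes after Grimme, 1 atm) above the complex of the two partners at ωB97M-V/def2-TZVP//B3LYP-D3(BJ)/ma-def2-SVP (with p functions on hydrogen) in a conductor-like polarizable continuum model of acetonitrile. For a dissolved species, the standard state of a free energy is the reference concentration at which that species is counted, and choosing it fixes the zero of that free energy. Our standard-state line carries a 24.3 kcal/mol barrier in free energy (harmonic, 1 M) above the complex of the two partners at ωB97M-V/def2-TZVP//B3LYP-D3(BJ)/ma-def2-SVP (with p functions on hydrogen) in a conductor-like polarizable continuum model of acetonitrile, and beside it we place a 23.1 kcal/mol barrier in free energy (low modes after Grimme, 1 M) above the complex of the two partners at ωB97M-V/def2-TZVP//B3LYP-D3(BJ)/ma-def2-SVP (with p functions on hydrogen) in a conductor-like polarizable continuum model of acetonitrile.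

We can take part of the same walk with the functional that made the geometries. Going from electronic energy to free energy (harmonic, 1 atm) at B3LYP-D3(BJ)/ma-def2-SVP (with p functions on hydrogen) in a conductor-like polarizable continuum model of acetonitrile raises the barrier, counted from the complex of the two partners, by 2.0 kcal/mol. Going from electronic energy to free energy (low modes after Grimme, 1 atm) at B3LYP-D3(BJ)/ma-def2-SVP (with p functions on hydrogen) in a conductor-like polarizable continuum model of acetonitrile moves the barrier, counted from the complex of the two partners, by 0.8 kcal/mol, which counts as about the same.

Now we hold the geometries still and let the method vary. With the saddle point and the minima on both sides kept as optimised at B3LYP-D3(BJ)/ma-def2-SVP (with p functions on hydrogen), the barrier in electronic energy above the complex of the two partners in a conductor-like polarizable continuum model of acetonitrile comes to 14.0 kcal/mol at B3LYP-D3(BJ)/ma-def2-SVP (with p functions on hydrogen), 21.0 kcal/mol at M06-2X/def2-TZVP, 16.5 kcal/mol at PBE0-D3(BJ)/def2-TZVP and 22.3 kcal/mol at ωB97M-V/def2-TZVP.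

Last come the media. Starting with our own, going from the gas phase to a conductor-like polarizable continuum model of acetonitrile at B3LYP-D3(BJ)/ma-def2-SVP (with p functions on hydrogen), both on the geometries optimised in a conductor-like polarizable continuum model of acetonitrile, in electronic energy, lowers the barrier, counted from the complex of the two partners, by 10.1 kcal/mol. Turning to a second medium, going from the gas phase to a conductor-like polarizable continuum model of dichloromethane at B3LYP-D3(BJ)/ma-def2-SVP (with p functions on hydrogen), both on the geometries optimised in a conductor-like polarizable continuum model of acetonitrile, in electronic energy, lowers the barrier, counted from the complex of the two partners, by 8.8 kcal/mol. A third medium completes the set, and here going from the gas phase to a conductor-like polarizable continuum model of water at B3LYP-D3(BJ)/ma-def2-SVP (with p functions on hydrogen), both on the geometries optimised in a conductor-like polarizable continuum model of acetonitrile, in electronic energy, lowers the barrier, counted from the complex of the two partners, by 10.3 kcal/mol.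

Where does the step lead? The step has a reaction energy in electronic energy between the minima at the two ends of the path at B3LYP-D3(BJ)/ma-def2-SVP (with p functions on hydrogen) in a conductor-like polarizable continuum model of acetonitrile that comes to -6.7 kcal/mol. It also has a reaction energy in electronic energy between the minima at the two ends of the path at ωB97M-V/def2-TZVP//B3LYP-D3(BJ)/ma-def2-SVP (with p functions on hydrogen) in a conductor-like polarizable continuum model of acetonitrile that comes to -5.9 kcal/mol. The blind forecast of -4.0 kcal/mol for the reaction energy in electronic energy between the minima at the two ends of the path at ωB97M-V/def2-TZVP//B3LYP-D3(BJ)/ma-def2-SVP (with p functions on hydrogen) in a conductor-like polarizable continuum model of acetonitrile came out 1.9 kcal/mol too high, which counts as a hit.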